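Which groups sit on the reacting atoms of `[CH:5]#[N+:2][S-:6].CC(C)C(=O)[CH:7]=[CH2:3]>>CC(C)C(=O)[C@@H:7]1[S:6][N:2]=[CH:5][CH2:3]1`? C7 carries a carbonyl group that bears an isopropyl group, and C3 is the methylene end of the double bond C3-C7. On the other side C5 has one hydrogen and a triple bond to N2, which carries a formal positive charge and holds S6, with its formal negative charge.

What must change between the two sides? Two bonds form, C5-C3 and S6-C7. C3-C7 drops to a single bond, and C5-N2 is drawn double in the product. The product holds a five-membered ring.

The step drawn here, read from left to right, is a 1,3-dipolar cycloaddition of a nitrile sulfide to an alkene.

What could be foreseen from these structures alone? The forecaster reasoned that the nitrile sulfide was a high-energy and weakly bound dipole. It thought the frontier gap toward the electron-poor alkene was small. From these two points it inferred its figure for the barrier. The forecaster reasoned that the weak dipole and the alkene would end in a stable five-membered ring, and it expected the step to run downhill.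

How high is the climb to the saddle point? For all that comes, the level is ωB97M-V/def2-TZVP//B3LYP-D3(BJ)/def2-SVP in the gas phase and the energies are given in electronic energy, unless something else is named; a barrier is counted from the separated molecules. The calculation finds a barrier of 3.4 kcal/mol in electronic energy above the separated molecules at ωB97M-V/def2-TZVP//B3LYP-D3(BJ)/def2-SVP in the gas phase.

The blind forecast of 11.0 kcal/mol for the barrier in electronic energy above the separated molecules at ωB97M-V/def2-TZVP//B3LYP-D3(BJ)/def2-SVP in the gas phase lies 7.6 kcal/mol over the calculated value.

What becomes of that number when the kind of energy changes? Next comes a barrier of 4.8 kcal/mol in electronic energy with zero-point energy above the separated molecules at ωB97M-V/def2-TZVP//B3LYP-D3(BJ)/def2-SVP in the gas phase. The enthalpy of activation is the difference in enthalpy between the transition state and the starting point, with vibrational and thermal terms included. This kind of energy brings a barrier of 4.0 kcal/mol in enthalpy above the separated molecules at ωB97M-V/def2-TZVP//B3LYP-D3(BJ)/def2-SVP in the gas phase. The step to free energy brings a barrier of 15.6 kcal/mol in free energy (harmonic, 1 atm) above the separated molecules at ωB97M-V/def2-TZVP//B3LYP-D3(BJ)/def2-SVP in the gas phase. Treating the low modes differently gives a barrier of 16.3 kcal/mol in free energy (low modes after Grimme, 1 atm) above the separated molecules at ωB97M-V/def2-TZVP//B3LYP-D3(BJ)/def2-SVP in the gas phase. A change of standard state then gives a barrier of 14.4 kcal/mol in free energy (low modes after Grimme, 1 M) above the separated molecules at ωB97M-V/def2-TZVP//B3LYP-D3(BJ)/def2-SVP in the gas phase. With harmonic modes the same standard state gives a barrier of 13.7 kcal/mol in free energy (harmonic, 1 M) above the separated molecules at ωB97M-V/def2-TZVP//B3LYP-D3(BJ)/def2-SVP in the gas phase.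

From where is the climb counted? The partners can also be taken as already joined, and that zero yields a barrier of 10.4 kcal/mol in electronic energy above the complex of the two partners at ωB97M-V/def2-TZVP//B3LYP-D3(BJ)/def2-SVP in the gas phase. In free energy the same zero yields a barrier of 12.4 kcal/mol in free energy (low modes after Grimme, 1 M) above the complex of the two partners at ωB97M-V/def2-TZVP//B3LYP-D3(BJ)/def2-SVP in the gas phase. Counted from the complex of the two partners the barrier in electronic energy at B3LYP-D3(BJ)/def2-SVP in the gas phase is 8.4 kcal/mol higher than counted from the separated molecules. The depth of the complex is no sharp number here: in a double-zeta basis close partners borrow each other's basis functions, and that lowers both the complex and the transition state by a few kcal/mol against the separated molecules.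

Where does the step lead? The calculation reaches a reaction energy in electronic energy between the separate, relaxed molecules of the two sides at ωB97M-V/def2-TZVP//B3LYP-D3(BJ)/def2-SVP in the gas phase that comes to -54.6 kcal/mol.

As for that end of the step, the blind forecast of -47.0 kcal/mol for the reaction energy in electronic energy between the separate, relaxed molecules of the two sides at ωB97M-V/def2-TZVP//B3LYP-D3(BJ)/def2-SVP in the gas phase lies 7.6 kcal/mol over the calculated value.

The path shows a reaction energy in electronic energy between the minima at the two ends of the path at ωB97M-V/def2-TZVP//B3LYP-D3(BJ)/def2-SVP in the gas phase that comes to -47.5 kcal/mol.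

The geometry level shows a reaction energy in electronic energy between the minima at the two ends of the path at B3LYP-D3(BJ)/def2-SVP in the gas phase that comes to -39.4 kcal/mol.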